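Look at the reaction as drawn, `CC(C)(C)O[C@@H:2]([CH2:9][CH:1]=[CH2:3])[CH:7]=[CH2:8]>>CC(C)(C)O/[CH:2]=[CH:7]/[CH2:8][CH2:3][CH:1]=[CH2:9]`, and begin on the left side. What sits on C2? It carries one hydrogen and the oxygen of the tert-butoxy group, and its two carbon neighbours are C7 and C9. C7 is the inner carbon of a vinyl group, with C8 as its methylene end. C9 is a methylene that ties C2 to C1, and C1 is double-bonded to C3, a second methylene end. Of the six labelled carbons, C2 is the one with oxygen on it; the others carry carbon and hydrogen alone. C2 is also a stereocentre on the left side, with four different groups around it.

Now read along the chain: C3, C1, C9, C2, C7, C8. What do you have? Six carbons, a double bond at each end, and the single bond C9-C2 in the middle.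

What has to change to reach the right side? Start at the two ends of the chain, which are joined on the right: C3-C8 forms. The middle of the chain is cut: C9-C2 breaks. On one side C1-C9 rises to a double bond while C3-C1 drops to a single bond. On the other side C2-C7 rises to a double bond while C7-C8 drops to a single bond. All of these changes belong to the same step. The bond from C2 to oxygen stays intact, so the tert-butoxy group now stands on a carbon of a double bond, and C2 is no stereocentre any more. C8 and C3 are now two neighbouring methylenes, and C9 has become the methylene end of a new vinyl group on that chain.

What shape does the saddle point take? In the calculation the transition state is a chair, with the reacting atoms in a ring of six atoms. And how high is it?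

No structure was relaxed in a solvent: each number there rests on single points at the gas-phase geometries and is set against the gas phase; energies are electronic, at B3LYP-D3(BJ)/def2-SVP, the barrier counted from the minimum at the reactant end of the path; 0.5 kcal/mol or less counts as about the same. The calculation finds a barrier of 30.0 kcal/mol in the gas phase for this step. In acetonitrile the conductor-like model raises the barrier by 0.1 kcal/mol and SMD lowers it by 0.4 kcal/mol: both count as about the same as in the gas phase. In toluene the conductor-like model leaves the barrier unchanged to the tenth of a kcal/mol and SMD lowers it by 0.4 kcal/mol: both count as about the same as in the gas phase. In the conductor-like model the barrier comes out about the same in acetonitrile and in toluene: 0.1 kcal/mol apart. The charges are IAO charges. The labelled atoms are the six chain carbons C3, C1, C9, C2, C7 and C8: C3-C8 forms, C9-C2 breaks, C1-C9 and C2-C7 rise to double bonds, and C3-C1 and C7-C8 drop to single bonds. At the transition state the labelled atoms bear about as much charge, signs aside, as at the reactant end of the path. Of every 100 steps computed alike whose labelled atoms bear about as much charge, signs aside, at the transition state, acetonitrile in the conductor-like model lowers the barrier in 51, leaves it about the same in 33 and raises it in 16: this step is one of the 33 with about the same barrier; in SMD acetonitrile leaves this step's barrier about the same.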